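`C[N:4]1[C:7](=[O:1])[C:8](=O)[C:2](Cl)=[C:6]1c1c(F)c(F)c(F)c(F)c1F>>C/[N:4]=[C:6](\c1c(F)c(F)c(F)c(F)c1F)[C:2](Cl)=[C:8]=O.[C-:7]#[O+:1]`

`C[N:4]1[C:7](=[O:1])[C:8](=O)[C:2](Cl)=[C:6]1C1CCC1>>C/[N:4]=[C:6](\C1CCC1)[C:2](Cl)=[C:8]=O.[C-:7]#[O+:1]`

Read from left to right, both reactions drawn here are of one class: each is a loss of carbon monoxide from a pyrrole-2,3-dione to an imidoylketene.

The single change between the two structures stands on C6: the pentafluorophenyl member has a pentafluorophenyl group there, and the cyclobutyl member has a cyclobutyl group. Everything else in the two reactants is drawn alike. Each reactant holds a five-membered ring of one nitrogen and four carbons. The ring nitrogen, N4, bears a methyl group and is bonded to C7 and C6. C7 carries the carbonyl oxygen O1 and is bonded to C8, which carries a carbonyl oxygen of its own. C8 is bonded to C2, which bears chlorine and is double-bonded to C6.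

In both members, N4-C7 and C7-C8 break, and the drawing shows no bond between atoms that were apart in the reactant. N4-C6 rises to a double bond, C8-C2 rises to a double bond, and C2-C6 drops to a single bond. C7-O1, drawn double in the reactant, is drawn triple in the product. C7 departs with O1 as carbon monoxide. The other product is an open chain in which the methyl-bearing N4 is double-bonded to C6, and C2 keeps its chlorine and is double-bonded to C8, the ketene carbon. C6, the atom that bears the changed group, belongs to neither broken bond; it is next to N4, which loses its bond to C7, and it is the shared end of N4-C6 and C2-C6.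

One set of geometries, from B3LYP-D3(BJ)/def2-SVP, serves both levels; the zero of both barriers is the reactant at its lowest located minimum; which barrier is the lower is said only for gaps over 1.0 kcal/mol; the barriers are given in electronic energy, in the gas phase.

At B3LYP-D3(BJ)/def2-SVP, the pentafluorophenyl member has a barrier of 48.2 kcal/mol and the cyclobutyl member one of 53.4 kcal/mol; the pentafluorophenyl member's is the lower by 5.2 kcal/mol.

At B3LYP-D3(BJ)/def2-TZVP the barrier is 43.1 kcal/mol for the pentafluorophenyl member and 48.9 kcal/mol for the cyclobutyl member: the two lie 5.8 kcal/mol apart, and the pentafluorophenyl member has the lower barrier.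

The barriers move by -5.1 kcal/mol for the pentafluorophenyl member and by -4.5 kcal/mol for the cyclobutyl member between B3LYP-D3(BJ)/def2-SVP and B3LYP-D3(BJ)/def2-TZVP; the cyclobutyl member's barrier less the pentafluorophenyl member's makes a gap of +5.2 kcal/mol before the change and of +5.8 kcal/mol after, a move of 0.6 kcal/mol.

Over 202 counted pairs, made of 139 reactions of this class, the sizes of the moves have these medians: 5.1 kcal/mol for a barrier, 0.3 kcal/mol for a gap; for eight of ten gaps the move is 0.5 kcal/mol or less; 139 of the pairs have a gap that is called at B3LYP-D3(BJ)/def2-SVP: at B3LYP-D3(BJ)/def2-TZVP the order is kept in 126 of these, turned round in none and too close to call in 13; this pair is one of those counted.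

If a further pair of this class is in question, the gap at B3LYP-D3(BJ)/def2-TZVP is estimated as the gap at B3LYP-D3(BJ)/def2-SVP, plus or minus 0.5 kcal/mol in eight cases of ten; a single barrier is another matter: its median move, 5.1 kcal/mol, is at least twice the gap's, 0.3 kcal/mol; what is counted is what the change of level does to a pair's gap, not the error of either level.

This pair's own move of the gap, 0.6 kcal/mol, lies beyond the 0.5 kcal/mol that covers eight cases of ten; the order of the two holds, with the pentafluorophenyl member the lower at B3LYP-D3(BJ)/def2-SVP as at B3LYP-D3(BJ)/def2-TZVP.

How often such an estimate holds was counted on some computed cases of the class; for further cases it may hold less often.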